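I start from the drawing: `CC[C:3](=O)[O:5]/[C:4](C)=[N:6]/c1ccc(F)cc1>>CC[C:3](=O)[N:6](c1ccc(F)cc1)[C:4](C)=[O:5]`. The forecaster thought of a propanoyl group moving from oxygen to nitrogen within one molecule. The step drawn here, read from left to right, is a Mumm rearrangement.

I read the atoms now. C3 is the carbonyl carbon of the propanoyl group, and it is bonded to O5. O5 is bonded to C4, which carries a methyl group. C4 is double bonded to N6, and N6 carries the para-fluorophenyl ring. The fluorine stands para to N6. So N6-C3 forms and O5-C3 breaks. C4-O5 rises to a double bond. C4-N6 drops to a single bond. The ethyl group stays on C3, and the methyl group stays on C4. C3 keeps its carbonyl oxygen on both sides of the arrow.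

Now the reasoning from the structures alone. The forecaster reasoned that the lone pair of N6 would attack C3 while O5 left in the same motion. It pictured a ring through C3, O5, C4 and N6 at the saddle point. The forecaster judged the ethyl group to be a weak donor that would leave C3 reasonably electrophilic. It expected the para-fluorophenyl ring to make N6 a somewhat poorer nucleophile. The forecaster thought N6 the better donor compared with O5. The forecaster expected the ring geometry to force the lone pair and O5 into an awkward angle around C3. That angle should lift the barrier well above that of an ordinary addition to a carbonyl. The forecaster expected N6-C3 to be still long at the saddle point. It expected O5-C3 to be stretched from its starting value. The forecaster reasoned that bond making and bond breaking would balance in the ring. It expected the driving force to shift the saddle only modestly toward the reactant side. The forecaster concluded that the transition state should be central.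

I keep those guesses in hand and go to the calculation. One item at a time. The height comes before the geometry.

Unless something else is named, barriers are counted from the minimum at the reactant end of the path and given in electronic energy, in the gas phase, at ωB97X-D/def2-SVP//B3LYP-D3(BJ)/def2-SVP. The climb comes out as a barrier of 17.8 kcal/mol above the minimum at the reactant end of the path, in electronic energy at ωB97X-D/def2-SVP//B3LYP-D3(BJ)/def2-SVP in the gas phase. The blind forecast of 30.0 kcal/mol for the barrier in electronic energy above the minimum at the reactant end of the path at ωB97X-D/def2-SVP//B3LYP-D3(BJ)/def2-SVP in the gas phase turned out 12.2 kcal/mol too high.

Now the balance of the step. The path closes with a -16.7 kcal/mol reaction energy between the minima at the two ends of the path, in electronic energy at ωB97X-D/def2-SVP//B3LYP-D3(BJ)/def2-SVP in the gas phase.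

I check the saddle point. It carries a single imaginary frequency of 324i cm-1. N6-C3 makes up 40% of the stretching of the two forming and breaking bonds in the imaginary mode, and O5-C3 makes up 60% of the stretching of the two forming and breaking bonds in the imaginary mode.

I begin the geometry with the new bond. The path closes with N6-C3 at 1.43 Å at the product end of the path. The saddle structure comes next, with N6-C3 at 1.90 Å at the transition state. The forecast of 1.98 Å for N6-C3 turned out 0.08 Å too long, which counts as a hit.

Now the bond that breaks. The path opens with O5-C3 at 1.40 Å at the reactant end of the path. The calculation then finds O5-C3 at 1.79 Å at the transition state. The forecast of 1.85 Å for O5-C3 turned out 0.06 Å too long, which counts as a hit.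

I move on to the electrons. The bond orders are of Wiberg's kind, in the IAO basis and the charges are IAO charges, at B3LYP-D3(BJ)/def2-SVP. The optimised structure has a bond order of 0.41 for N6-C3 at the transition state and a bond order of 0.45 for O5-C3. Around C4 stand a bond order of 1.33 for C4-O5 and a bond order of 1.49 for C4-N6.

I set -0.33 e on N6 at the reactant end of the path beside -0.28 e on N6 at the transition state. Then I set -0.33 e on O5 at the reactant end of the path beside -0.43 e on O5 at the transition state. The carbonyl carbon comes last, with 0.54 e on C3 at the reactant end of the path beside 0.50 e on C3 at the transition state.

One question remains: the look of the saddle. N6-C3 stands at 38% of its change in bond order, and O5-C3 stands at 51% of its change in bond order. The two forming and breaking bonds have made 45% of their change in bond order on average. The blind forecast that the transition state would be central holds: the saddle point is central.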